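`CCOC(=O)[C:1]1=[CH:7][C@@H:9](C)[C:2](=[O:4])[CH2:3]1`

Start with the bonds C9-C2 and C3-C2, and keep them in view as you read the reaction: `CCOC(=O)[C:1]1=[CH:7][C@@H:9](C)[C:2](=[O:4])[CH2:3]1>>CCOC(=O)[C:1](/[CH:7]=[CH:9]/C)=[CH2:3].[C-:2]#[O+:4]`.

The step drawn here, read from left to right, is a cheletropic loss of carbon monoxide from a cyclic ketone to a diene.

What do you have on the left? The reactant is a five-membered cyclic ketone with an ethyl ester group on the ring. Its carbonyl carbon is C2, double-bonded to O4 and flanked by C9 and C3. C9 carries a methyl group and one hydrogen and is a stereocentre as drawn; C3 is a methylene; C1 bears the ester and is double-bonded to C7, which carries one hydrogen. What do you have on the right? Two molecules: an open-chain ethyl ester with a diene on C1, and carbon monoxide, made up of C2 and O4. Which bonds are gone? C9-C2 breaks and C3-C2 breaks, and C2 leaves the ring with O4. What changes in the bonds that stay? C9-C7 rises to a double bond, drawn trans, with the methyl group on C9 opposite C1. C1-C3 rises to a double bond, which makes C3 a terminal methylene. C7-C1 drops to a single bond. C2-O4 rises to a triple bond.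

Each reaction energy is taken between the separate, relaxed molecules of the two sides; all energies are electronic energies in the gas phase; the two levels differ in how the energy is computed, not in the structures: the geometries are those of B3LYP-D3(BJ)/def2-SVP.

The reaction energy of this step is 26.1 kcal/mol at B3LYP/def2-SVP, 29.9 kcal/mol at B3LYP-D3(BJ)/def2-SVP: the reaction energy shifts by +3.8 kcal/mol.

Among the 454 steps counted for this class, shifts run from +2.7 kcal/mol to +4.2 kcal/mol in eight cases of ten, with a median of +3.7 kcal/mol; this step, one of those counted, lies inside that span.

With a further step of this class in hand, the reaction energy at B3LYP-D3(BJ)/def2-SVP is estimated as the one at B3LYP/def2-SVP plus 3.7 kcal/mol, with a margin of 1.0 kcal/mol (how far that span reaches from its median); what the margin covers is the shift's spread among the counted steps, not the error of either level.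

On this step: 26.1 kcal/mol plus 3.7 kcal/mol gives 29.8 kcal/mol; at B3LYP-D3(BJ)/def2-SVP the calculation gives 29.9 kcal/mol, a gap of 0.1 kcal/mol, inside the margin.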